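Let us read the bonds off the board: `C[C@@H:8]1[CH:6]=[C:9](OC(F)(F)F)[CH2:3][N:5]=[N:4]1>>C/[CH:8]=[CH:6]\[C:9](OC(F)(F)F)=[CH2:3].[N:5]#[N:4]`. C8-N4 breaks and C3-N5 breaks, and the ring opens. C8-C6 rises to a double bond, C9-C3 rises to a double bond, C6-C9 drops to a single bond, and N5-N4 rises to a triple bond. C8 carries a methyl group and C9 a trifluoromethoxy group, and both groups stay where they are.

The step drawn here, read from left to right, is a retro-Diels-Alder loss of dinitrogen from a 3,6-dihydropyridazine to a diene.

How high is the saddle point between these structures? And when we say "the barrier", which number do we mean: how far does it move with the kind of energy, and how far with the method, on one and the same set of geometries?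

We need a convention for the energies: energies are given in electronic energy at ωB97M-V/def2-TZVP//B3LYP-D3(BJ)/def2-SVP in the gas phase, unless something else is named, and a barrier is counted from the reactant at its lowest located minimum. On that footing the calculation finds a 16.4 kcal/mol barrier in electronic energy above the reactant at its lowest located minimum at ωB97M-V/def2-TZVP//B3LYP-D3(BJ)/def2-SVP in the gas phase.

Now we go through the kinds of energy on this same saddle point, starting with the vibrations at their zero point. That brings us to a 14.5 kcal/mol barrier in electronic energy with zero-point energy above the reactant at its lowest located minimum at ωB97M-V/def2-TZVP//B3LYP-D3(BJ)/def2-SVP in the gas phase. The thermal terms come next. Here we have a 14.7 kcal/mol barrier in enthalpy above the reactant at its lowest located minimum at ωB97M-V/def2-TZVP//B3LYP-D3(BJ)/def2-SVP in the gas phase. One more kind goes on the board. The entry is a 14.4 kcal/mol barrier in free energy (harmonic, 1 atm) above the reactant at its lowest located minimum at ωB97M-V/def2-TZVP//B3LYP-D3(BJ)/def2-SVP in the gas phase. The treatment of the low modes is the next thing to change. The calculation then has a 14.4 kcal/mol barrier in free energy (low modes after Grimme, 1 atm) above the reactant at its lowest located minimum at ωB97M-V/def2-TZVP//B3LYP-D3(BJ)/def2-SVP in the gas phase.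

A standard state is the reference concentration of dissolved species at which a free energy is quoted. On that reference the board carries a 14.4 kcal/mol barrier in free energy (harmonic, 1 M) above the reactant at its lowest located minimum at ωB97M-V/def2-TZVP//B3LYP-D3(BJ)/def2-SVP in the gas phase. Next to it stands a 14.4 kcal/mol barrier in free energy (low modes after Grimme, 1 M) above the reactant at its lowest located minimum at ωB97M-V/def2-TZVP//B3LYP-D3(BJ)/def2-SVP in the gas phase.

We now keep the geometries and change the method. With the saddle point and the minima on both sides kept as optimised at B3LYP-D3(BJ)/def2-SVP, the barrier in electronic energy above the reactant at its lowest located minimum in the gas phase comes to 12.4 kcal/mol at B3LYP-D3(BJ)/def2-SVP, 15.0 kcal/mol at M06-2X/6-311+G(d,p), 15.4 kcal/mol at M06-2X/def2-TZVP, 18.5 kcal/mol at ωB97X-D/def2-SVP and 16.4 kcal/mol at ωB97M-V/def2-TZVP. Each method also has its shift against the level of the geometry. Set against B3LYP-D3(BJ)/def2-SVP, M06-2X/6-311+G(d,p)//B3LYP-D3(BJ)/def2-SVP raises the barrier, counted from the reactant at its lowest located minimum, by 2.6 kcal/mol, both in electronic energy in the gas phase. Set against B3LYP-D3(BJ)/def2-SVP, M06-2X/def2-TZVP//B3LYP-D3(BJ)/def2-SVP raises the barrier, counted from the reactant at its lowest located minimum, by 3.0 kcal/mol, both in electronic energy in the gas phase. Set against B3LYP-D3(BJ)/def2-SVP, ωB97X-D/def2-SVP//B3LYP-D3(BJ)/def2-SVP raises the barrier, counted from the reactant at its lowest located minimum, by 6.1 kcal/mol, both in electronic energy in the gas phase.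

Where does the step lead? The path ends on a reaction energy of -33.2 kcal/mol in electronic energy between the minima at the two ends of the path at B3LYP-D3(BJ)/def2-SVP in the gas phase, and beside it stands a reaction energy of -37.6 kcal/mol in electronic energy between the minima at the two ends of the path at ωB97M-V/def2-TZVP//B3LYP-D3(BJ)/def2-SVP in the gas phase.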